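`C[S@@:3](=O)[O:7][CH2:9][C:5](c1cccc(F)c1)=[CH2:2]`

The question is which bonds change in the step below and what its barrier comes to in two kinds of calculation. Sulfur S3 of the reactant carries a methyl group, a terminal oxygen and O7; O7 is joined to the methylene carbon C9, C9 is joined to C5, and C5 bears a meta-fluorophenyl ring and the terminal methylene C2. The reaction as drawn is `C[S@@:3](=O)[O:7][CH2:9][C:5](c1cccc(F)c1)=[CH2:2]>>C[S:3](=O)([CH2:2][C:5](c1cccc(F)c1)=[CH2:9])=[O:7]`. The step drawn here, read from left to right, is a [2,3] rearrangement of an allyl sulfinate to an allyl sulfone. The new bond C2-S3 forms, joining sulfur to the terminal alkene carbon, and C9-O7 breaks. O7-S3 rises to a double bond, C5-C9 rises to a double bond, and C2-C5 drops to a single bond. At the saddle point the reacting atoms S3, O7, C9, C5 and C2 form a ring of five atoms. S3 is drawn with a defined configuration in the reactant and with none in the product `[CH2:9]=[C:5]([CH2:2][S:3](C)(=O)=[O:7])c1cccc(F)c1`, where it bears the methyl group, two oxygens and C2; C2 is now a methylene between S3 and C5, and C9 is the terminal methylene of the alkene. Counted from the reactant at its lowest located minimum: electronic energies, gas phase, geometries from B3LYP-D3(BJ)/def2-SVP throughout. From B3LYP-D3(BJ)/def2-SVP to B3LYP-D3(BJ)/def2-TZVP this step's barrier goes from 36.2 kcal/mol to 28.8 kcal/mol: by -7.4 kcal/mol. Computed alike, 98 steps of its class show a median move of -7.1 kcal/mol; eight of ten are found in the span from -7.8 kcal/mol to -6.1 kcal/mol: this step lies inside that span. The barrier at B3LYP-D3(BJ)/def2-TZVP of a next step computed alike is estimated by its barrier at B3LYP-D3(BJ)/def2-SVP with the class's median added, give or take 1.0 kcal/mol: it held in eight of ten or more of these steps. With no median added, this step's two barriers, 36.2 kcal/mol and 28.8 kcal/mol, are 7.4 kcal/mol apart; the sum with the median, 29.1 kcal/mol, is 0.3 kcal/mol off, within the allowance. This step is one of the 98 steps counted.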